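`[CH:8]#[N+:4][O-:6].c1coc([C:1]#[N:5])n1>>c1coc(-[c:1]2[o:6][n:4][cH:8][n:5]2)n1`

`Cl[C:8]#[N+:4][O-:6].c1coc([C:1]#[N:5])n1>>Cl[c:8]1[n:4][o:6][c:1](-c2ncco2)[n:5]1`

The two reactions shown share their class: either one, taken from left to right as drawn, is a 1,3-dipolar cycloaddition of a nitrile oxide to a cyano group.

The single change between the two structures is the group on C8: a hydrogen atom in the hydrogen member, a chlorine atom in the chloro member. In each member the left-hand side holds two separate molecules. One is the nitrile oxide, a chain of three atoms in which C8 is triply bonded to N4 and N4 is bonded to O6, with a formal positive charge on N4 and a formal negative charge on O6. The other is an oxazole ring whose cyano group has C1 triply bonded to N5. The right-hand side of each member holds one molecule, in which C1, O6, N4, C8 and N5 form a ring of five atoms, with the oxazole ring attached at C1. Two bonds stand there that the left-hand side lacks: C8-N5 and O6-C1. Gone are the triple bonds C8-N4 and N5-C1, whose atoms stay bonded as ring neighbours, and gone are the formal charges on N4 and O6. On the left-hand side the varied group stands directly on C8, the end of the nitrile oxide; on the right-hand side it stands directly on C8, the ring atom between N4 and N5, an atom whose bonds change.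

The reaction energies compared are electronic ones, for the gas phase; lower means more negative or less positive, and a lower member is named only where the two differ by more than 1.0 kcal/mol; one definition serves both members: right-hand side less left-hand side, taken between the separate, relaxed molecules of the two sides; at neither level is a structure relaxed again: reactants and products stand as optimised at B3LYP-D3(BJ)/def2-SVP. At B3LYP/def2-SVP the hydrogen member shows a reaction energy of -53.8 kcal/mol, the chloro member one of -61.2 kcal/mol: a difference of 7.4 kcal/mol, and the chloro member lies lower. Taken at B3LYP-D3(BJ)/def2-SVP, the reaction energy is -57.0 kcal/mol in the hydrogen member's case and -65.0 kcal/mol in the chloro member's; the two differ by 8.0 kcal/mol, with the chloro member the lower. Subtracting the hydrogen member's reaction energy from the chloro member's gives the energy of a formal exchange: the chloro member's reaction forwards, the hydrogen member's backwards. From B3LYP/def2-SVP to B3LYP-D3(BJ)/def2-SVP, -3.2 kcal/mol is the shift of the hydrogen member's reaction energy and -3.8 kcal/mol that of the chloro member's; the difference reads -7.4 kcal/mol at B3LYP/def2-SVP and -8.0 kcal/mol at B3LYP-D3(BJ)/def2-SVP and so changes by 0.6 kcal/mol. From 45 reactions of this class 60 pairs were formed and counted: a pair's difference changes by a median of 0.4 kcal/mol, against 4.4 kcal/mol for a reaction energy alone, both as sizes; in eight pairs out of ten the change is 0.8 kcal/mol or less; a lower member is named at B3LYP/def2-SVP in 38 pairs; at B3LYP-D3(BJ)/def2-SVP that member stays lower in 38, gives way in none, and the call is too close in none; that count includes this pair. If the pair is a new one of this class, take the difference at B3LYP-D3(BJ)/def2-SVP to be its value at B3LYP/def2-SVP: within 0.8 kcal/mol of that value eight times out of ten; of the 38 ranked pairs the ranking survives in 38; for a single reaction energy the median shift is 4.4 kcal/mol, two times the difference's 0.4 kcal/mol or more; what is measured is the change of level, not the error of either level. Held against that rule, this pair's difference changes by 0.6 kcal/mol, within the rule's 0.8 kcal/mol; and the chloro member keeps the lower reaction energy from B3LYP/def2-SVP to B3LYP-D3(BJ)/def2-SVP.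

How often such an estimate holds was counted on some computed cases of the class; for further cases it may hold less often.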